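Groups at the reacting atoms, read straight off the drawing of `FC(F)(F)c1ccc([N:3]=[N+:4]=[N-:2])cc1.COC[C:8]#[CH:5]>>COC[c:8]1[n:2][n:4][n:3](-c2ccc(C(F)(F)F)cc2)[cH:5]1`: the azide nitrogen N3 carries a benzene ring, and that ring has a trifluoromethyl group para to the azide; the alkyne carbon C8 carries a methoxymethyl group, a methylene joined through an ether oxygen to a methyl; the other alkyne carbon, C5, carries a hydrogen and nothing else.

As drawn, from left to right, this step is a 1,3-dipolar cycloaddition of an azide to an alkyne.

Now each molecule on its own. The aryl azide has a chain of three nitrogens, N3, N4 and N2, with a formal plus on the central N4 and a formal minus on the terminal N2. N3 is the one nitrogen of that chain bonded to carbon. The other partner is methyl propargyl ether, a terminal alkyne with its triple bond between C5 and C8.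

Bond changes, by label. N3-C5 forms, joining the nitrogen with the aryl ring to the alkyne carbon with the hydrogen. N2-C8 forms, joining the terminal nitrogen to the carbon with the methoxymethyl group. In the same step, C5-C8, the triple bond of the alkyne, becomes a ring bond, and N3-N4 and N4-N2, the bonds of the azide chain, become ring bonds too.

What is new in the product is a five-membered triazole ring of N3, N4, N2, C8 and C5. N3 now bears the aryl ring, C8 the methoxymethyl group and C5 its hydrogen, and the formal charges are gone.

Barriers from the separated molecules, in electronic energy, in the gas phase, on geometries optimised at B3LYP-D3(BJ)/def2-SVP. Between B3LYP/def2-SVP and B3LYP-D3(BJ)/def2-SVP this step's barrier moves by -5.2 kcal/mol: from 17.8 kcal/mol to 12.6 kcal/mol. Its class, 125 steps computed alike, has a median of -6.6 kcal/mol for that change, with eight of ten from -8.0 kcal/mol to -5.2 kcal/mol: this step lies at the upper edge of that span. For a next step of this class computed alike: add the class's median to the barrier at B3LYP/def2-SVP and allow for 1.4 kcal/mol: so near the sum came to the barrier at B3LYP-D3(BJ)/def2-SVP in eight of ten or more of these steps. On this step itself 17.8 kcal/mol with the median added gives 11.2 kcal/mol, 1.4 kcal/mol from the 12.6 kcal/mol at B3LYP-D3(BJ)/def2-SVP: within that allowance.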